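`C[C:5](C)=[O+:1][O-:2].COC(=O)CC[OH:9]>>COC(=O)CC[O:9][C:5](C)(C)[O:1][OH:2]`

`C[C:5](C)=[O+:1][O-:2].C1COC(C[OH:9])O1>>C[C:5](C)([O:1][OH:2])[O:9]CC1OCCO1`

Taken from left to right as drawn, each of the two reactions is an addition of the O-H bond of a single water or alcohol molecule across a carbonyl oxide, computed in the gas phase.

One group is swapped between the two structures: the (methoxycarbonyl)methyl member carries a (methoxycarbonyl)methyl group where the 1,3-dioxolan-2-yl member carries a 1,3-dioxolan-2-yl group. The first is a methylene carbon bound to an ester carbon; the second is a ring of five atoms, two of them oxygen, attached through the ring carbon between those two oxygens.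

Left-hand side, each member: two molecules. One is the carbonyl oxide, where C5 carries two methyl groups and a double bond to the positively charged O1, and O1 is bound to the negatively charged O2. The other is the alcohol, with H9 on O9.

Right-hand side, each member: one uncharged molecule. The bond changes are the same for both: C5-O9 forms, O2-H9 forms, and O9-H9 breaks. C5-O1 drops to a single bond. C5 now bears O1 and O9, and the chain through O1 and O2 ends at H9.

Where the group sits, on both sides: on the methylene carbon bound to O9, one carbon away from O9.

Reactants and products keep the structures optimised at B3LYP-D3(BJ)/def2-SVP, at whichever level their energy is computed; reaction energies are ranked with their signs, the more negative being the lower, and not ranked at 1.0 kcal/mol or less apart; for both members the reaction energy is taken between the separate, relaxed molecules of the two sides, right-hand side less left-hand side; only the level changes; the reaction energies stay electronic and in the gas phase.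

The reaction energies at B3LYP-D3(BJ)/def2-SVP are -43.8 kcal/mol (the (methoxycarbonyl)methyl member) and -47.7 kcal/mol (the 1,3-dioxolan-2-yl member): the 1,3-dioxolan-2-yl member is lower in reaction energy by 3.9 kcal/mol.

Taken at ωB97M-V/def2-TZVP, the reaction energy is -42.4 kcal/mol in the (methoxycarbonyl)methyl member's case and -46.3 kcal/mol in the 1,3-dioxolan-2-yl member's: the 1,3-dioxolan-2-yl member is lower in reaction energy by 3.9 kcal/mol.

Run the 1,3-dioxolan-2-yl member's reaction forwards and the (methoxycarbonyl)methyl member's backwards, on paper: the energy of that exchange is the 1,3-dioxolan-2-yl member's reaction energy less the (methoxycarbonyl)methyl member's.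

From B3LYP-D3(BJ)/def2-SVP to ωB97M-V/def2-TZVP, +1.4 kcal/mol is the shift of the (methoxycarbonyl)methyl member's reaction energy and +1.4 kcal/mol that of the 1,3-dioxolan-2-yl member's: the difference stays at -3.9 kcal/mol, the same to the tenth.

Within the class (156 counted pairs from 119 reactions), 1.1 kcal/mol is the median size of a difference's change, 1.4 kcal/mol that of a reaction energy's shift; in eight pairs out of ten the change is 1.8 kcal/mol or less; a lower member is named at B3LYP-D3(BJ)/def2-SVP in 99 pairs; at ωB97M-V/def2-TZVP that member stays lower in 85, gives way in 1, and the call is too close in 13; this pair is one of the pairs counted for the class.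

Given a further pair from this class, estimate the difference at ωB97M-V/def2-TZVP by the one at B3LYP-D3(BJ)/def2-SVP; eight times out of ten the two lie within 1.8 kcal/mol; of the 99 ranked pairs the ranking survives in 85; a difference changes by 1.1 kcal/mol in the median, a reaction energy on its own shifts by 1.4 kcal/mol: more, though not twice as much; the accuracy of either level is not what these counts test.

In this pair the difference is the same to the tenth at both settings, within the rule's 1.8 kcal/mol; the 1,3-dioxolan-2-yl member stays the lower member, at B3LYP-D3(BJ)/def2-SVP and at ωB97M-V/def2-TZVP.

How often such an estimate holds was counted on some computed cases of the class; for further cases it may hold less often.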